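`C[N+:8](=[CH2:9])[CH-:5]/[CH:4]=[C:10](/c1ccc([N+](=O)[O-])cc1)[CH3:1]`

Notes on the hydrogen shift, for later. One position varies: C10, the carbon that carries the group. Nine groups are tried there: 4-nitrophenyl, acetyl, 4-bromophenyl, fluoro, trifluoromethyl, phenyl, nitro, chloro and pentafluorophenyl. The 4-nitrophenyl member as drawn: `C[N+:8](=[CH2:9])[CH-:5]/[CH:4]=[C:10](/c1ccc([N+](=O)[O-])cc1)[CH3:1]>>C[N:8]([CH3:9])/[CH:5]=[CH:4]\[C:10](c1ccc([N+](=O)[O-])cc1)=[CH2:1]`.

The rest of the chain is shared by all nine. C1 is a methyl carbon on C10, C10 is double-bonded to C4, C4 is joined to C5, and C5, with the formal minus charge, is joined to N8. N8 bears the formal plus charge, a methyl group and the methylene end C9. The drawn change is one hydrogen, H1, passing from C1 to C9: H1-C9 forms and H1-C1 breaks, in the same step. The drawing also moves the double bonds: C1-C10 rises to a double bond, C10-C4 drops to a single bond, C4-C5 rises to a double bond and N8-C9 drops to a single bond. The product carries neither formal charge, and N8 has two methyl groups.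

The group is attached to C10, one bond from C1 and four bonds along the chain from C9. By what is bonded to C10, the nine fall into four sets. Four groups attach through a ring carbon: phenyl, 4-bromophenyl, 4-nitrophenyl and pentafluorophenyl. Two attach through a carbon outside any ring: acetyl and trifluoromethyl. Two are a halogen atom directly on C10: fluoro and chloro. Nitro stands alone, attached through nitrogen. What is open: how high is each barrier, do the barriers sort by these sets, and what moves along with them?

Barriers next. What follows is electronic energy at ωB97M-V/def2-TZVP on geometries from B3LYP-D3(BJ)/def2-SVP in the gas phase, with each barrier counted from the minimum at the reactant end of the path, wherever nothing else is named. Setting a ring group beside the acetyl group, the barrier in electronic energy above the minimum at the reactant end of the path at ωB97M-V/def2-TZVP//B3LYP-D3(BJ)/def2-SVP in the gas phase for the 4-nitrophenyl member, 5.2 kcal/mol, is lower than that for the acetyl member, 6.8 kcal/mol. Now the nitro group beside the phenyl ring: the barrier in electronic energy above the minimum at the reactant end of the path at ωB97M-V/def2-TZVP//B3LYP-D3(BJ)/def2-SVP in the gas phase for the nitro member, 7.0 kcal/mol, is higher than that for the phenyl member, 5.2 kcal/mol. From the halogen set and the trifluoromethyl group, the barrier in electronic energy above the minimum at the reactant end of the path at ωB97M-V/def2-TZVP//B3LYP-D3(BJ)/def2-SVP in the gas phase for the fluoro member, 6.2 kcal/mol, and that for the trifluoromethyl member, 7.0 kcal/mol, are about the same. The other halogen goes beside the fluorinated ring: the barrier in electronic energy above the minimum at the reactant end of the path at ωB97M-V/def2-TZVP//B3LYP-D3(BJ)/def2-SVP in the gas phase for the chloro member, 6.0 kcal/mol, and that for the pentafluorophenyl member, 5.7 kcal/mol, are about the same. That leaves one group, which comes with a 5.1 kcal/mol barrier in electronic energy above the minimum at the reactant end of the path at ωB97M-V/def2-TZVP//B3LYP-D3(BJ)/def2-SVP in the gas phase for the 4-bromophenyl member. The series spans a range of 1.9 kcal/mol between the lowest and the highest value of the barrier in electronic energy above the minimum at the reactant end of the path at ωB97M-V/def2-TZVP//B3LYP-D3(BJ)/def2-SVP in the gas phase in the series.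

Now the transition state itself. The bond orders are of Wiberg's kind, in the IAO basis and the charges are IAO charges, at B3LYP-D3(BJ)/def2-SVP. The transition state is early in all nine members. How evenly do the two bonds to H1 change? Take the 4-nitrophenyl group: H1-C9 has covered 35% of the way to its product bond order at the transition state of the 4-nitrophenyl member, and H1-C1 has covered 37% of the way to its product bond order. H1-C1 and H1-C9 are about equally far along at the transition state of the 4-nitrophenyl member. The same structure carries a synchronicity of 0.98 at the transition state of the 4-nitrophenyl member. Two groups from other sets: on average the two forming and breaking bonds stand at 40% of their change in bond order at the transition state of the nitro member, while on average the two forming and breaking bonds stand at 33% of their change in bond order at the transition state of the fluoro member. Their optimised structures show H1-C9 measuring 1.46 Å at the transition state of the nitro member and H1-C9 measuring 1.54 Å at the transition state of the fluoro member.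

Then a property of the starting structures. Does the charge on C10 in the reactant move with the barrier? In rising order of the charge on C10 at the reactant end of the path: the trifluoromethyl member, -0.10 e, and the acetyl member, -0.09 e, about the same; the pentafluorophenyl member, -0.04 e, and the 4-bromophenyl member, -0.03 e, and the 4-nitrophenyl member, -0.03 e, and the chloro member, -0.02 e, and the nitro member, -0.02 e, and the phenyl member, -0.02 e, about the same; the fluoro member, 0.27 e. Across the series the barrier in electronic energy above the minimum at the reactant end of the path at ωB97M-V/def2-TZVP//B3LYP-D3(BJ)/def2-SVP in the gas phase shows no usable straight-line relation with the charge on C10 at the reactant end of the path.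

Last quantity: the energy between the two ends of each path. Among the ring groups, the calculation has a reaction energy of -25.8 kcal/mol in electronic energy between the minima at the two ends of the path at ωB97M-V/def2-TZVP//B3LYP-D3(BJ)/def2-SVP in the gas phase for the phenyl member, a reaction energy of -25.7 kcal/mol in electronic energy between the minima at the two ends of the path at ωB97M-V/def2-TZVP//B3LYP-D3(BJ)/def2-SVP in the gas phase for the 4-bromophenyl member and a reaction energy of -25.0 kcal/mol in electronic energy between the minima at the two ends of the path at ωB97M-V/def2-TZVP//B3LYP-D3(BJ)/def2-SVP in the gas phase for the 4-nitrophenyl member. The fourth ring group comes with a reaction energy of -24.3 kcal/mol in electronic energy between the minima at the two ends of the path at ωB97M-V/def2-TZVP//B3LYP-D3(BJ)/def2-SVP in the gas phase for the pentafluorophenyl member. The two halogens give a reaction energy of -27.1 kcal/mol in electronic energy between the minima at the two ends of the path at ωB97M-V/def2-TZVP//B3LYP-D3(BJ)/def2-SVP in the gas phase for the fluoro member and a reaction energy of -26.0 kcal/mol in electronic energy between the minima at the two ends of the path at ωB97M-V/def2-TZVP//B3LYP-D3(BJ)/def2-SVP in the gas phase for the chloro member. The two groups attached through a carbon outside a ring give a reaction energy of -23.4 kcal/mol in electronic energy between the minima at the two ends of the path at ωB97M-V/def2-TZVP//B3LYP-D3(BJ)/def2-SVP in the gas phase for the trifluoromethyl member and a reaction energy of -20.1 kcal/mol in electronic energy between the minima at the two ends of the path at ωB97M-V/def2-TZVP//B3LYP-D3(BJ)/def2-SVP in the gas phase for the acetyl member. The nitro group has a reaction energy of -19.9 kcal/mol in electronic energy between the minima at the two ends of the path at ωB97M-V/def2-TZVP//B3LYP-D3(BJ)/def2-SVP in the gas phase for the nitro member. Does the reaction energy go along with the barrier here?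

Among the nine members, in eleven of the twelve pairs that differ in both, the lower barrier in electronic energy above the minimum at the reactant end of the path at ωB97M-V/def2-TZVP//B3LYP-D3(BJ)/def2-SVP in the gas phase goes with the lower reaction energy between the minima at the two ends of the path, in the other one with the higher; in one further pair the barrier differs though the reaction energy does not.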